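`C[CH:1]1[CH2:7][C:4](=O)[CH:9]1N`

Let us draw the ring of four atoms in which everything happens: C1, C7, C4 and C9, the cyclobutanone core of `C[CH:1]1[CH2:7][C:4](=O)[CH:9]1N`. C1 carries the methyl group, C7 is the methylene carbon, C4 is the carbonyl carbon, and C9 carries the amino group. Going round, C1 is joined to C7, C7 to C4, C4 to C9, and C9 back to C1. The whole change on the board is `C[CH:1]1[CH2:7][C:4](=O)[CH:9]1N>>C/[CH:1]=[CH:9]\N.O=[C:4]=[CH2:7]`.

Now we read off what has to happen. The products are the enamine `C/[CH:1]=[CH:9]\N` and ketene, `[CH2:7]=[C:4]=O`. The ring comes apart into two pieces of two ring atoms each. C9-C4 breaks, and C1-C7 breaks. The two ring bonds that stay are the ones that end up inside the fragments. C9-C1 rises to a double bond in the enamine. C7-C4 rises to a double bond in the ketene, next to the carbonyl oxygen that C4 already bears.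

So we have two breaking bonds on opposite sides of a four-membered ring, and they are not alike as drawn. One of them runs from the carbonyl carbon to the carbon with the amino group. The other one runs from the methylene carbon to the carbon with the methyl group. That leaves us with questions to put on the board. Do these two bonds go together, or one after the other, and if so which one goes first? Where on the path does the transition state lie? How high is the barrier?

Two conventions, so that we all speak of the same things. For anything said about how much of a bond is left, the bond orders are of Wiberg's kind, in the IAO basis and the charges are IAO charges. For the energies, barriers are counted from the minimum at the reactant end of the path; unless something else is named they are given in electronic energy, in the gas phase, at B3LYP-D3(BJ)/def2-SVP.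

Let us walk along the path from the reactant end and keep our eyes on the two opposite sides of the ring, their lengths and their bond orders. The calculation gives us a look at the ring on the way up: at 25% of the stretch of the path in which the bonds change the electronic energy at B3LYP-D3(BJ)/def2-SVP in the gas phase is 34.1 kcal/mol above the minimum at the reactant end of the path, with C9-C4 at 1.55 Å (bond order 0.89), C1-C7 at 2.15 Å (0.69).

What we want next is the top itself, its place and its height. For its place, the transition state comes at 51% of the stretch of the path in which the bonds change. For its height, the calculation gives a barrier of 43.4 kcal/mol in electronic energy above the minimum at the reactant end of the path at B3LYP-D3(BJ)/def2-SVP in the gas phase. On the same geometries, the second method gives a barrier of 48.5 kcal/mol in electronic energy above the minimum at the reactant end of the path at ωB97M-V/def2-TZVP//B3LYP-D3(BJ)/def2-SVP in the gas phase.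

Now the question of sequence can be put to the whole path and to both sides of the ring. As the calculation has it, along the path C9-C4 lags behind C1-C7.

What remains is the product end, where we look at the same two distances between what are by now the enamine and the ketene, and at the energy there. The calculation shows that at 100% of the stretch of the path in which the bonds change the electronic energy at B3LYP-D3(BJ)/def2-SVP in the gas phase is 22.6 kcal/mol above the minimum at the reactant end of the path, with C9-C4 at 2.42 Å (bond order 0.09), C1-C7 at 2.84 Å (0.01).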